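`CC(=O)OC[C:6]#[C:2][CH2:3][S:9][CH:4]=[CH2:7]`

Reacting atoms, as drawn. C6, one end of the alkyne, carries the acetoxymethyl group. C2, the other end, carries the methylene C3, and C3 is tied to S9. S9 bears the vinyl group, with C4 next to sulfur and C7 as the bare methylene end. The step: `CC(=O)OC[C:6]#[C:2][CH2:3][S:9][CH:4]=[CH2:7]>>CC(=O)OC[C:6]([CH2:7][CH:4]=[S:9])=[C:2]=[CH2:3]`.

C7-C6 forms and S9-C3 breaks. C4-S9 rises to a double bond, C7-C4 drops to a single bond, C3-C2 rises to a double bond, and C2-C6 drops from a triple to a double bond. The reacting atoms form a ring of six atoms at the transition state.

The step drawn here, read from left to right, is a propargyl Claisen-type [3,3]-sigmatropic rearrangement to an allene.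

From the structures alone, the forecaster reasoned from an allyl vinyl ether rearrangement as the parent case. Sulfur in place of oxygen should cost less, because the carbon-sulfur bond is weaker and more polarizable. A propargyl unit in place of the allyl should cost somewhat more, because the in-plane pi bond of the alkyne would have to bend toward C7. The forecaster concluded that these two effects should roughly cancel. The acetoxymethyl group should matter only modestly. On the energy of the whole step, the forecaster argued that a carbon-carbon single bond replacing a carbon-sulfur single bond should help. A strong carbon-carbon pi bond traded for a weak carbon-sulfur pi bond should hurt, and the change from alkyne to allene should bring little net change. The forecaster concluded that the step should run downhill.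

Now the energies. The setting, unless another is named: electronic energy, ωB97M-V/def2-TZVP//B3LYP-D3(BJ)/def2-SVP, the gas phase, with a barrier measured from the reactant at its lowest located minimum.

The calculation gives a 27.5 kcal/mol barrier in electronic energy above the reactant at its lowest located minimum at ωB97M-V/def2-TZVP//B3LYP-D3(BJ)/def2-SVP in the gas phase. The blind forecast of 28.0 kcal/mol for the barrier in electronic energy above the reactant at its lowest located minimum at ωB97M-V/def2-TZVP//B3LYP-D3(BJ)/def2-SVP in the gas phase lies 0.5 kcal/mol over the calculated value and counts as a hit.

Next on the ladder of energy kinds stands a 26.8 kcal/mol barrier in electronic energy with zero-point energy above the reactant at its lowest located minimum at ωB97M-V/def2-TZVP//B3LYP-D3(BJ)/def2-SVP in the gas phase. Enthalpy comes in as a 26.2 kcal/mol barrier in enthalpy above the reactant at its lowest located minimum at ωB97M-V/def2-TZVP//B3LYP-D3(BJ)/def2-SVP in the gas phase.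

The free energy of activation is the gap in free energy between the transition state and the reactant, the quantity that enters a rate expression.

Its harmonic form appears as a 27.8 kcal/mol barrier in free energy (harmonic, 1 atm) above the reactant at its lowest located minimum at ωB97M-V/def2-TZVP//B3LYP-D3(BJ)/def2-SVP in the gas phase. Treating the low modes after Grimme gives a 27.6 kcal/mol barrier in free energy (low modes after Grimme, 1 atm) above the reactant at its lowest located minimum at ωB97M-V/def2-TZVP//B3LYP-D3(BJ)/def2-SVP in the gas phase. Switching the standard state gives a 27.8 kcal/mol barrier in free energy (harmonic, 1 M) above the reactant at its lowest located minimum at ωB97M-V/def2-TZVP//B3LYP-D3(BJ)/def2-SVP in the gas phase and a 27.6 kcal/mol barrier in free energy (low modes after Grimme, 1 M) above the reactant at its lowest located minimum at ωB97M-V/def2-TZVP//B3LYP-D3(BJ)/def2-SVP in the gas phase.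

Then the starting point of the count. The minimum at the reactant end of the path is a starting point of its own, and from it the climb comes out as a 26.4 kcal/mol barrier in electronic energy above the minimum at the reactant end of the path at ωB97M-V/def2-TZVP//B3LYP-D3(BJ)/def2-SVP in the gas phase.

Where the step leads. The path ends on a reaction energy of -9.1 kcal/mol in electronic energy between the minima at the two ends of the path at B3LYP-D3(BJ)/def2-SVP in the gas phase. The calculation also has a reaction energy of -5.7 kcal/mol in electronic energy between the minima at the two ends of the path at ωB97M-V/def2-TZVP//B3LYP-D3(BJ)/def2-SVP in the gas phase. It also reports a reaction energy of -6.1 kcal/mol in electronic energy between the reactant and the product, each at its lowest located minimum at ωB97M-V/def2-TZVP//B3LYP-D3(BJ)/def2-SVP in the gas phase. The blind forecast of -4.0 kcal/mol for the reaction energy in electronic energy between the reactant and the product, each at its lowest located minimum at ωB97M-V/def2-TZVP//B3LYP-D3(BJ)/def2-SVP in the gas phase lies 2.1 kcal/mol over the calculated value.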